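What did the forecaster have to work with? It had the two drawn structures, the reactant `C[NH:4][C:3](C)(C)[C:8](=O)[O:1]N` and the product `C[NH:4][C:8](=O)[C:3](C)(C)[O:1]N`, the four bonds that change, the method and the medium. It had no geometry of the saddle point and no energy.

What can anyone read off the drawings? In the reactant, C3 bears two methyl groups, the nitrogen N4 and the carbonyl carbon C8, and C8 bears the oxygen O1, which carries an amino group. In the product, N4 is bonded to C8 and O1 is bonded to C3. Between the two pictures C3-N4 breaks and C8-O1 breaks, while C3-O1 forms and N4-C8 forms. C3, N4, C8 and O1 make up a ring of four atoms at the transition state.

How did the forecaster go from there to its guesses? The forecaster reasoned that N4 is a good nucleophile and C8 an electrophilic carbon, so that the new N4-C8 bond should be well developed at the transition state. It expected C3-N4 to have given up much of its strength there, and it thought that the two methyl groups would steady the positive character on C3. The forecaster argued that the amino group should make O1 a better leaving partner than a plain alkoxy oxygen. It nevertheless expected a four-centre exchange of two single bonds to be costly, and it guessed a high barrier. The forecaster judged that the forming N4-C8 bond would run ahead of the breaking C3-N4 bond, so that the geometry should be balanced and the transition state central. It expected C3-N4 to be stretched and N4-C8 to be somewhat shorter than that.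

What has to be known before anything can be checked? The geometry comes before the energies. For the ring of four atoms the calculation gives lengths of 2.25 Å for C3-N4 and 1.59 Å for C8-O1 and 2.35 Å for C3-O1 and 1.47 Å for N4-C8 at the transition state.

How much bonding do these distances carry? A convention is needed for that: bond orders are Wiberg bond orders in the IAO basis and charges are IAO charges, at B3LYP-D3(BJ)/def2-SVP on the data set's geometries. For the two bonds to nitrogen the calculation gives a C3-N4 bond order of 0.27 at the transition state and an N4-C8 bond order of 0.88. For the two bonds to oxygen it gives a C8-O1 bond order of 0.65 and a C3-O1 bond order of 0.15. On the share of its change that each bond to nitrogen has made: C3-N4 stands at 73% of its change in bond order, and N4-C8 stands at 69% of its change in bond order. On the bonds to oxygen: C8-O1 stands at 42% of its change in bond order, and C3-O1 stands at 16% of its change in bond order. For the ring as a whole, the four forming and breaking bonds have made 50% of their change in bond order on average.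

How high is the saddle point? A convention comes before the figure: energies are given in electronic energy at B3LYP-D3/TZVP in the gas phase, unless something else is named, and a barrier is counted from the reactant as the data set optimised it on its own. The RGD1 data set gives the energies, at B3LYP-D3/TZVP; ours, on the set's geometries, are the bond orders and charges, at B3LYP-D3(BJ)/def2-SVP; the set assigned the saddle point to this reaction with a trained classifier, and it reports no path followed from it at a DFT level. The data set lists this step in the opposite direction: the side told here as the reactant is the one that it lists as the product, and the barrier told here is counted from the data set's own energies of the saddle point and of that side. For the climb the calculation gives a barrier of 67.9 kcal/mol in electronic energy at B3LYP-D3/TZVP in the gas phase (above the reactant as the data set optimised it on its own). Where does the product lie? The calculation gives a reaction energy of -5.1 kcal/mol in electronic energy at B3LYP-D3/TZVP in the gas phase (between the molecules of the two sides, each as the data set optimised it on its own). For the way back it gives a reverse barrier in electronic energy at B3LYP-D3/TZVP in the gas phase (above the product as the data set optimised it on its own) that comes to 73.0 kcal/mol.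

Now the verdicts, item by item. On the barrier: the blind forecast of 48.0 kcal/mol for the barrier in electronic energy at B3LYP-D3/TZVP in the gas phase (above the reactant as the data set optimised it on its own) lies 19.9 kcal/mol under the calculated value. On the breaking bond to nitrogen: the blind forecast of 2.05 Å for C3-N4 at the transition state is 0.20 Å shorter than the calculated value. On the forming bond to nitrogen: the forecast of 1.85 Å for N4-C8 is 0.38 Å longer than the calculated value. On the position of the transition state: the blind forecast that the transition state would be central holds: the transition state is central.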